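`[CH2:4]=[O+:7][O-:6].COc1cccc([CH:2]=[CH2:9])c1>>COc1cccc([C@@H:2]2[O:6][O:7][CH2:4][CH2:9]2)c1`

`[CH2:4]=[O+:7][O-:6].C1CC1[CH:2]=[CH2:9]>>C1CC1[C@H:2]1[O:6][O:7][CH2:4][CH2:9]1`

Taken from left to right as drawn, the one reaction is a 1,3-dipolar cycloaddition of a carbonyl oxide to an alkene and so is the other.

Both members start from the same carbonyl oxide, in which the methylene carbon C4 is doubly bonded to the positively charged O7, and O7 carries the negatively charged O6. Its partner in each member is an alkene whose terminal methylene carbon, C9, is doubly bonded to C2. The left-hand side of each reaction holds these two separate molecules. The right-hand side of each reaction is one neutral molecule containing a five-membered ring with two adjacent oxygen atoms. That ring runs from C2 through O6, O7, C4 and C9 back to C2. Two bonds form in both members: C4-C9 forms between the two methylene ends, and O6-C2 forms between the terminal oxygen and the substituted alkene carbon. C4-O7 drops to a single bond, and C9-C2 drops to a single bond. The formal charges on O7 and O6 are gone on the right-hand side. The one group that is changed stands on C2, an atom whose bonds change, on both sides of each reaction. In the 3-methoxyphenyl member it is a benzene ring attached to C2 by one ring carbon, and its methoxy group stands further off, meta to that attachment. In the cyclopropyl member it is the cyclopropyl ring, attached to C2 by one of its carbons.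

The four reaction energies are electronic energies, computed at B3LYP-D3(BJ)/def2-SVP; both reaction energies are defined alike: the difference between the separate, relaxed molecules of the two sides, with the left-hand side subtracted; lower means further towards the negative; at 1.0 kcal/mol or less apart, two reaction energies are too close to call; in the solvent model no structure is relaxed again: reactants and products stand as optimised in the gas phase. The 3-methoxyphenyl member's reaction energy in the gas phase amounts to -66.4 kcal/mol, the cyclopropyl member's to -68.2 kcal/mol; the cyclopropyl member's reaction energy is the lower of the two, by 1.8 kcal/mol. In a conductor-like polarizable continuum model of acetonitrile, -61.5 kcal/mol is computed as the reaction energy of the 3-methoxyphenyl member, -64.0 kcal/mol as that of the cyclopropyl member; the two differ by 2.5 kcal/mol, with the cyclopropyl member the lower. Subtracting the 3-methoxyphenyl member's reaction energy from the cyclopropyl member's gives the energy of a formal exchange: the cyclopropyl member's reaction forwards, the 3-methoxyphenyl member's backwards. From the gas phase to the conductor-like model of acetonitrile, +4.9 kcal/mol is the shift of the 3-methoxyphenyl member's reaction energy and +4.2 kcal/mol that of the cyclopropyl member's; that takes the difference from -1.8 kcal/mol to -2.5 kcal/mol: a change of 0.7 kcal/mol. Within the class (196 counted pairs from 175 reactions), a reaction energy shifts by 4.6 kcal/mol in the median, a difference by 0.6 kcal/mol (sizes only); eight in ten differences change by 1.1 kcal/mol at most; ranking is possible in the gas phase for 136 pairs: in the conductor-like model of acetonitrile the ranking comes out the same in 127, opposite in none, too close to call in 9; that count includes this pair. Given a further pair from this class, the difference in the gas phase serves as the estimate in the conductor-like model of acetonitrile, to within 1.1 kcal/mol eight times out of ten; in 127 of the 136 ranked pairs the lower member stays the same; the 0.6 kcal/mol of a difference compares with 4.6 kcal/mol for a reaction energy on its own: at least double; the counts compare one setting with the other and give no verdict on the continuum model. This pair's own difference changes by 0.7 kcal/mol between the two settings, within the rule's 1.1 kcal/mol; the cyclopropyl member stays the lower member, in the gas phase and in the conductor-like model of acetonitrile.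

How often such an estimate holds was counted on some computed cases of the class; for further cases it may hold less often.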